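`O=[C:4]=[C:9](F)F.CC[C:1]#[C:2]C(=O)OC`

Two fluorine atoms sit on C9 of `O=[C:4]=[C:9](F)F`, and C4 carries the oxygen atom in a carbon-oxygen double bond. C4 stands between that oxygen atom and C9. In `CC[C:1]#[C:2]C(=O)OC` the triple bond C1-C2 has an ethyl group on C1 and a methyl ester group on C2, with the carbonyl carbon of the ester joined directly to C2. C1 and C2 each carry one carbon substituent and no hydrogen atom. The reaction as drawn is `O=[C:4]=[C:9](F)F.CC[C:1]#[C:2]C(=O)OC>>CC[C:1]1=[C:2](C(=O)OC)[C:9](F)(F)[C:4]1=O`. As drawn, from left to right, this step is a [2+2] cycloaddition of a ketene with an alkyne to a cyclobutenone. Read off the drawing, C9-C2 forms and C4-C1 forms, while the two fluorine atoms stay on C9 and the oxygen atom stays on C4. The ethyl group stays on C1 and the ester group on C2. The product holds a four-membered carbon ring with a carbonyl group in it. C1-C2 is drawn triple in the alkyne and double in the ring, and C9-C4 is drawn double in the ketene and single in the ring.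

What the drawing leaves open concerns the path between these structures. For that path, unless something else is named, barriers are counted from the complex of the two partners and given in electronic energy, in the gas phase, at B3LYP-D3(BJ)/def2-SVP. By bond order is meant the Wiberg bond order in the IAO basis. Where on the path does the transition state lie? The transition state lies at 17% of the stretch of the path in which the bonds change. How high does it stand? The calculation gives a barrier of 10.6 kcal/mol in electronic energy above the complex of the two partners at B3LYP-D3(BJ)/def2-SVP in the gas phase. Beside it stands a barrier of 13.1 kcal/mol in electronic energy above the complex of the two partners at ωB97M-V/def2-TZVP//B3LYP-D3(BJ)/def2-SVP in the gas phase. Which of the two new bonds has come further at that point, C4-C1 or C9-C2? At the transition state, C4-C1 is further along than C9-C2. How far have the two forming bonds come there by bond order? The two forming bonds have made 23% of their change in bond order at the transition state, on average: by that measure (under 40% early, over 60% late) it is early; where it lies on the way, in per cent of the stretch, is another measure.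

Do C4-C1 and C9-C2 change together or one after the other? Along the path C4-C1 changes before C9-C2. At which point of the stretch is each new bond half changed? C4-C1 is half changed at 21% of the stretch of the path in which the bonds change, and C9-C2 is half changed at 68% of that stretch. The path has a single stage.

The atoms to look at now are C4 and C1, with C9 and C2 beside them. 25% of the way along the stretch of the path in which the bonds change, the electronic energy at B3LYP-D3(BJ)/def2-SVP in the gas phase lies 8.6 kcal/mol above the complex of the two partners; C9-C2 measures 2.69 Å (bond order 0.19), C4-C1 measures 1.67 Å (0.64). Attention then turns to C9 and C2, with C4 and C1 beside them. 99% of the way along that stretch, the energy lies at -34.3 kcal/mol; C9-C2 measures 1.64 Å (bond order 0.88), C4-C1 measures 1.49 Å (0.97). At 99% of that stretch the path is not yet at its end: the energy there lies 34.3 kcal/mol above the minimum at the product end of the path. The step has a reaction energy that comes to -68.6 kcal/mol in electronic energy between the minima at the two ends of the path at B3LYP-D3(BJ)/def2-SVP in the gas phase.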